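You have a chain of three nitrogens with a cyano group on its central atom and a methyl group on each of its two ends: `C/[N:4]=[N+:2](\[C:5]#N)[N-:7]C>>C/[N:4]=[N:2]/[N:7](C)[C:5]#N`. A class means here the same pattern of bonds that form, break or change their order, between the same elements; its members are steps of two public data sets, computed anew.

Take the left side of the arrow. What does N2 bear? It has three neighbours: N4 by a double bond, N7 by a single bond, and C5, the carbon of the cyano group. N2 also carries a formal plus charge. And N7? It carries the formal minus charge, and its two neighbours are N2 and the carbon of a methyl group. N4 bears the other methyl group and has no formal charge. The nitrogen of the cyano group stands outside the labels, joined to C5 by a triple bond as drawn on both sides of the arrow.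

Does anything enter or leave? No: both sides hold the same atoms, and this is one molecule turning into an isomer. The only hydrogens sit on the two methyl groups, and none of them takes part.

Which bonds change, then? Read the labels across the arrow. The N7-C5 bond forms. The N2-C5 bond breaks. The N2-N4 bond is drawn double on both sides, and the single bond between the two nitrogens N2 and N7 is drawn single on both sides.

What is new on the right? N7 now bears the cyano group beside its methyl group, N2 has just two neighbours, N4 and N7, and the formal charges are gone.

The geometries come from B3LYP-D3(BJ)/def2-SVP; the barriers, electronic energies in the gas phase, count from the minimum at the reactant end of the path. This step's barrier reads 36.8 kcal/mol at M06-2X/def2-TZVP and 37.4 kcal/mol at ωB97M-V/def2-TZVP, a move by +0.6 kcal/mol. Eight of ten of the 59 steps of its class computed alike show a move between -1.8 kcal/mol and +0.6 kcal/mol, with a median of -0.1 kcal/mol: this step lies at the upper edge of that span. Between M06-2X/def2-TZVP and ωB97M-V/def2-TZVP the class's median move is small, -0.1 kcal/mol: on a next step of this class computed alike it is the allowance that counts: 1.7 kcal/mol around the barrier at M06-2X/def2-TZVP with the median added, as in eight of ten or more of these steps. For this step the sum is 36.7 kcal/mol and the barrier at ωB97M-V/def2-TZVP 37.4 kcal/mol: 0.7 kcal/mol apart, within the allowance; with nothing added the two barriers lie 0.6 kcal/mol apart; this step is one of the 59 steps counted.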